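`CO[C@H:2]1[C:7](=O)[CH:1]=[C:4]1c1ccc(Cl)cc1`

Bonds to account for: C7-C2 breaks, and that opens the ring. No bond forms between atoms that were apart; the other three changes sit on bonds already there. C7-C1 rises to a double bond. C4-C2 rises to a double bond. C1-C4 drops to a single bond. The whole step, with labels on the four reacting carbons: `CO[C@H:2]1[C:7](=O)[CH:1]=[C:4]1c1ccc(Cl)cc1>>CO/[CH:2]=[C:4](\c1ccc(Cl)cc1)[CH:1]=[C:7]=O`.

The reactant is `CO[C@H]1C(=O)C=C1c1ccc(Cl)cc1`, labelled `CO[C@H:2]1[C:7](=O)[CH:1]=[C:4]1c1ccc(Cl)cc1`. It is a four-membered all-carbon ring holding a ketone and one ring double bond.

Walking round the ring: C7 is the carbonyl carbon, bonded to C2 and C1. C1 carries a hydrogen and is double-bonded to C4. C4 carries the para-chlorophenyl group and closes the ring through its bond to C2. C2 is the saturated ring carbon and the stereocentre, with a methoxy group and a hydrogen on it. So the bond that breaks joins the carbonyl carbon to the methoxy-bearing carbon, and the aryl group sits on the ring neighbour of C2.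

The product is `CO/C=C(/C=C=O)c1ccc(Cl)cc1`, labelled `CO/[CH:2]=[C:4](\c1ccc(Cl)cc1)[CH:1]=[C:7]=O`. It is an open chain of four carbons, running C2, C4, C1, C7 and ending in the oxygen. Every group stays on the carbon it started on. The methoxy group and the hydrogen remain on C2, which is now a vinyl carbon and no stereocentre. The aryl group remains on C4, and the hydrogen on C1. C7 keeps its oxygen and now has double bonds to both C1 and that oxygen. As drawn, the methoxy group and the aryl group stand on the same side of the double bond between C2 and C4.

This reaction's class has a card, which rests on 45 reactions of our own computing; each is, as drawn, an electrocyclic ring opening of a cyclobutenone to a vinylketene, and has a path that joins its two ends; all of them are computed here along the path that forms the new stereogenic double bond in the (Z) form, start from a cyclobutenone with a group at position 4, and have an aryl or hetaryl group as their varied group. Energies are electronic energies at ωB97M-V/def2-TZVP//B3LYP-D3(BJ)/def2-SVP in the gas phase; a barrier counts from the minimum at the reactant end of the path. On the card the middle eight tenths of the barriers run from 21.7 kcal/mol to 32.7 kcal/mol, around a median of 26.0 kcal/mol. Tried on its own members, each left out in turn, the median of the others misses the calculated barrier by 3.2 kcal/mol on the mean; 42% of these estimates lie within two kcal/mol. Made without this reaction, the estimate is 26.0 kcal/mol. Computed for this reaction itself, the barrier is 25.6 kcal/mol. That lies inside the span of the card's middle eight tenths. The estimate came out 0.4 kcal/mol too high, a miss smaller than the card's mean error of 3.2 kcal/mol. At the saddle point, C7-C2: between 2.09 Å and 2.17 Å in eight of ten of the card's reactions, 2.13 Å by the card's estimate, 2.09 Å in the calculation. Judged by how far the bond changes have come, the transition state is central.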